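The forecaster could see the structures, the bonds that change, the level, the medium and what was asked. It could see no number of the calculation: no energy, no length, no bond order and no charge. The reaction in front of it was `CC(=O)N1[CH2:9][CH:1]=[C:5](c2cccc([N+](=O)[O-])c2)[CH2:4]1>>CC(=O)n1[cH:9][cH:1][c:5](-c2cccc([N+](=O)[O-])c2)[cH:4]1.[H][H]`. The step drawn here, read from left to right, is a loss of dihydrogen from a five-membered ring (a 1,4-elimination across the ring).

What does the drawing hold? The reactant `CC(=O)N1[CH2:9][CH:1]=[C:5](c2cccc([N+](=O)[O-])c2)[CH2:4]1` is a five-membered ring with one nitrogen in it. That nitrogen bears an acetyl group. The ring carbon C5 bears a nitrophenyl group, and C1 is joined to C5 by the double bond as drawn. C9 and C4 are each bonded to the ring nitrogen, and each gives up one hydrogen: H9 from C9, H4 from C4. So H9-C9 and C4-H4 break and H9-H4 forms. The products are `CC(=O)n1ccc(-c2cccc([N+](=O)[O-])c2)c1`, which keeps the acetyl and nitrophenyl groups, and `[H][H]`, a separate molecule.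

What would somebody make of this with no number to hand? The forecaster reasoned that H4 and H9 would leave in one concerted event and would join as they left. It reasoned that the electrons of the two breaking bonds would flow into the ring. The forecaster judged that the acetyl and nitrophenyl groups would matter only a little next to the cost of the bond breaking. It expected the barrier to come from that cost, with H9-C9 and C4-H4 both stretching while H9-H4 would stay only partly formed. It expected the nitrophenyl group on C5 to polarize C4-H4 a little more than H9-C9. C4-H4 should then be slightly the longer of the two at the transition state. The forecaster concluded that the transition state should be central. It guessed a barrier height and a length for each of the two breaking bonds.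

How far do H9-C9 and C4-H4 stretch? The reactant has H9-C9 at 1.11 Å at the reactant end of the path and C4-H4 at 1.11 Å. The optimised transition state has H9-C9 at 1.53 Å at the transition state. The forecast of 1.43 Å for H9-C9 turned out 0.10 Å too short, which counts as a hit. The same structure has C4-H4 at 1.49 Å. The forecast of 1.46 Å for C4-H4 turned out 0.03 Å too short, which counts as a hit. H9-C9 at the transition state, 1.53 Å, is longer than C4-H4, 1.49 Å. Between the two hydrogens the calculation has H9-H4 at 1.09 Å at the transition state, against H9-H4 at 0.76 Å at the product end of the path.

Where on the path does the saddle point stand? The bond orders are of Wiberg's kind, in the IAO basis and the charges are IAO charges, at B3LYP-D3(BJ)/def2-SVP. The saddle point shows a bond order of 0.46 for H9-C9 at the transition state, a bond order of 0.48 for C4-H4 and a bond order of 0.40 for H9-H4. Within the ring it shows a bond order of 1.25 for C9-C1, a bond order of 1.20 for C5-C4 and a bond order of 1.55 for C1-C5. H9-C9 stands at 50% of its change in bond order, and C4-H4 stands at 48% of its change in bond order. H9-H4 stands at 41% of its change in bond order. On average the three forming and breaking bonds stand at 46% of their change in bond order. The blind forecast that the transition state would be central holds: the saddle point is central. At the transition state, H9-C9 and C4-H4 are about equally far along.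

Does the path pause anywhere? The path has a single stage. Along the path H9-C9 and C4-H4 change together, and along the path H9-C9 and H9-H4 change together.

What do the two hydrogens carry? For H9 the calculation sets a charge of 0.13 e on H9 at the reactant end of the path beside a charge of -0.01 e on H9 at the transition state. For H4 it sets a charge of 0.14 e on H4 at the reactant end of the path beside a charge of 0.00 e on H4 at the transition state.

How high is the climb? The setting, unless another is named: electronic energy, M06-2X/def2-TZVP//B3LYP-D3(BJ)/def2-SVP, the gas phase, with a barrier measured from the minimum at the reactant end of the path. The step comes with a reaction energy of 14.1 kcal/mol between the minima at the two ends of the path, in electronic energy at M06-2X/def2-TZVP//B3LYP-D3(BJ)/def2-SVP in the gas phase. One set of structures, the saddle point and the minima on both sides as optimised at B3LYP-D3(BJ)/def2-SVP, gives a barrier in electronic energy above the minimum at the reactant end of the path in the gas phase of 57.9 kcal/mol at B3LYP-D3(BJ)/def2-SVP, 62.4 kcal/mol at B3LYP/6-31G(d), 62.1 kcal/mol at M06-2X/6-311+G(d,p), 63.2 kcal/mol at M06-2X/6-31G(d) and 62.0 kcal/mol at M06-2X/def2-TZVP. The blind forecast of 42.0 kcal/mol for the barrier in electronic energy above the minimum at the reactant end of the path at M06-2X/def2-TZVP//B3LYP-D3(BJ)/def2-SVP in the gas phase turned out 20.0 kcal/mol too low.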